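`CC[C:1]1=[C:4](OC)[CH2:8][O:3][C:5](=O)[CH2:7]1>>CC[C:1]([C:4](OC)=[CH2:8])=[CH2:7].O=[C:5]=[O:3]`

`CO[C:4]1=[C:1](O[Si](C)(C)C)[CH2:7][C:5](=O)[O:3][CH2:8]1>>CO[C:4]([C:1](O[Si](C)(C)C)=[CH2:7])=[CH2:8].O=[C:5]=[O:3]`

One class holds both reactions shown: taken from left to right as drawn, either one is a retro-hetero-Diels-Alder loss of carbon dioxide from a 3,6-dihydro-2-pyranone to a diene.

Same in both: each left-hand side is one molecule, a six-membered ring with an ester group built into it and one carbon-carbon double bond. Ring sequence: C1, C4, C8, O3, C5, C7, then back to C1, with the carbonyl oxygen on C5 and a methoxy group on C4. Each right-hand side is two molecules: carbon dioxide, built from C5, O3 and the carbonyl oxygen, and an open-chain diene with C7 and C8 as its methylene ends and C1 and C4 as its inner carbons. Bond changes, told once for both: C7-C5 breaks, C8-O3 breaks, C7-C1 rises to a double bond, C4-C8 rises to a double bond, O3-C5 rises to a double bond, C1-C4 drops to a single bond. The one thing that differs is the group on C1: an ethyl group in the ethyl member, a trimethylsiloxy group, bound through its oxygen, in the trimethylsiloxy member. On both sides it sits directly on C1, an atom whose own bonds change. C1 is next to C7, one end of the broken C7-C5. C8-O3 lies further off: C8 is two bonds away from C1, through C4.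

What is compared throughout is the reaction energy at B3LYP-D3(BJ)/def2-SVP in the gas phase; a difference of 1.0 kcal/mol or less is too close to call; above that, the lower reaction energy is the more negative or less positive one; a reaction energy is, for both members, the difference between the separate, relaxed molecules of the two sides, left-hand side subtracted from right-hand side; the structures of reactants and products were optimised once, at B3LYP-D3(BJ)/def2-SVP, and their harmonic frequencies come from that level too; in the zero-point-corrected energy each molecule's electronic energy is raised by the zero-point energy of its harmonic vibrations.

The ethyl member has a reaction energy of -1.3 kcal/mol in electronic energy, the trimethylsiloxy member one of -2.1 kcal/mol; neither is named as the lower, since 0.8 kcal/mol is too close to call.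

In the zero-point-corrected energy the ethyl member shows a reaction energy of -4.4 kcal/mol, the trimethylsiloxy member one of -5.6 kcal/mol: the trimethylsiloxy member is lower in reaction energy by 1.2 kcal/mol.

The trimethylsiloxy member's reaction energy less the ethyl member's equals the energy of an exchange on paper, in which the trimethylsiloxy member's reaction runs forwards and the ethyl member's backwards.

Between electronic energy and the zero-point-corrected energy the shifts in reaction energy are -3.1 kcal/mol for the ethyl member, -3.5 kcal/mol for the trimethylsiloxy member; the difference was -0.8 kcal/mol and becomes -1.2 kcal/mol: a change of 0.4 kcal/mol.

From 247 reactions of this class 300 pairs were formed and counted: a pair's difference changes by a median of 0.1 kcal/mol, against 3.7 kcal/mol for a reaction energy alone, both as sizes; in eight pairs out of ten the change is 0.3 kcal/mol or less; 215 pairs can be ranked in electronic energy, and in the zero-point-corrected energy the ranking is unchanged in 206, reversed in none and lost, as too close, in 9; this pair is one of the pairs counted for the class.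

If a further pair from the class is to be judged, carry the difference in electronic energy over unchanged; eight times out of ten the difference in the zero-point-corrected energy lies within 0.3 kcal/mol of that; of the 215 ranked pairs the ranking survives in 206; for a single reaction energy the median shift is 3.7 kcal/mol: at least twice a difference's 0.1 kcal/mol; the counts compare one setting with the other and give no verdict on the harmonic treatment.

For this pair the rule is off by 0.4 kcal/mol, a miss outside the 0.3 kcal/mol that covers eight pairs in ten; in electronic energy no lower member can be named, while in the zero-point-corrected energy the trimethylsiloxy member lies lower.

How often such an estimate holds was counted on some computed cases of the class; for further cases it may hold less often.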